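How does this step run, and what does it cost: `C[Si](C)(C)[C@H:6]([CH2:2][CH:5]=[CH2:7])[C:9](Cl)=[CH2:3]>>C[Si](C)(C)/[CH:6]=[C:9](\Cl)[CH2:3][CH2:7][CH:5]=[CH2:2]`?

Start with what the drawing shows. C6 carries the trimethylsilyl group and one hydrogen, and it is bonded to C2 and to C9. C9 carries the chlorine and is double-bonded to the methylene end C3. C2 is a methylene joined to C5, and C5 is double-bonded to the methylene end C7. Compare the two sides and you can see what must change. C7-C3 forms between the two alkene ends. C2-C6 breaks. C5-C2 rises to a double bond, and C6-C9 rises to a double bond. C7-C5 drops to a single bond, and C9-C3 drops to a single bond.

The step drawn here, read from left to right, is a Cope rearrangement.

Before any numbers, take the reasoning of a forecaster who saw only the structures. The forecaster reasoned that both changes run across one cyclic array of six atoms, so the step should pass through one transition state with no intermediate. The forecaster argued that the silicon group on C6 would encourage the loosening of C2-C6, so that bond should change before C7-C3. The chlorine on C9 was expected to push the same way. The forecaster judged the product side the more stable one, so the transition state should sit near the middle of the path. The forecaster reasoned that the silicon group and the chlorine would ease the stretched bond, so the barrier should come out under that of the unsubstituted parent diene.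

Now walk along the path. Energies are given in electronic energy at B3LYP-D3(BJ)/def2-SVP in the gas phase and a barrier is counted from the minimum at the reactant end of the path, unless something else is named. The bond orders are of Wiberg's kind, in the IAO basis.

Look at C7-C3 and C2-C6 on the climb: once 23% of the stretch of the path in which the bonds change lies behind, the electronic energy at B3LYP-D3(BJ)/def2-SVP in the gas phase has come to 19.1 kcal/mol above the minimum at the reactant end of the path; C7-C3 measures 2.37 Å (bond order 0.15), C2-C6 measures 1.75 Å (0.83).

At the transition state the reacting atoms C2, C5, C7, C3, C9 and C6 form a ring of six atoms, a chair.

Where does the transition state lie? The transition state is reached at 49% of the stretch of the path in which the bonds change. The blind forecast that the transition state would be central holds: at the transition state the two forming and breaking bonds stand, on average, at 48% of their change in bond order; under 40% counts as early and over 60% as late, so it is central; the per cent of the stretch measures something else, the place on the way.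

How high is that saddle point? The calculation gives a barrier of 34.5 kcal/mol in electronic energy above the minimum at the reactant end of the path at ωB97M-V/def2-TZVP//B3LYP-D3(BJ)/def2-SVP in the gas phase. Beside it stands a barrier of 29.0 kcal/mol in electronic energy above the minimum at the reactant end of the path at B3LYP-D3(BJ)/def2-SVP in the gas phase. The blind forecast of 29.0 kcal/mol for the barrier in electronic energy above the minimum at the reactant end of the path at B3LYP-D3(BJ)/def2-SVP in the gas phase came out exactly right, which counts as a hit.

Do C2-C6 and C7-C3 change in step? At the transition state, C2-C6 and C7-C3 are about equally far along. C2-C6 has made half of its change by 50% of the stretch of the path in which the bonds change, and C7-C3 has made half of its change by 52% of that stretch. As for the sequence, the blind forecast that C2-C6 would change before C7-C3 along the path stays open: the calculation does not settle it. For the profile as a whole, the forecast that the path would run in one stage holds: the path has a single stage.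

Look again at C7-C3 and C2-C6 on the way down: once 99% of the stretch of the path in which the bonds change lies behind, the electronic energy at B3LYP-D3(BJ)/def2-SVP in the gas phase has come to 7.6 kcal/mol above the minimum at the reactant end of the path; C7-C3 measures 1.58 Å (bond order 0.94), C2-C6 measures 2.59 Å (0.06).

The path goes on beyond the point at 99% of that stretch: the energy there is still 10.4 kcal/mol above the minimum at the product end of the path. Overall the step shows a -2.8 kcal/mol reaction energy in electronic energy between the minima at the two ends of the path at B3LYP-D3(BJ)/def2-SVP in the gas phase.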